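The whole story starts from one bicycle, `N#C[C:1]1=[C:5](c2ccc(Cl)cc2)[C@H:9]2O[C@@H:7]1[CH:4]=[CH:3]2`. A cyano group sits on C1 and a para-chlorophenyl group sits on C5, and these two carbons are joined by a double bond. They make up one bridge. The other bridge is C3 and C4, also joined by a double bond, and each of these two carbons carries only hydrogen. C7 and C9 are the bridgeheads, tied to each other through the ring oxygen. C7 is bonded to C1 and C4, and C9 is bonded to C5 and C3.

What can leave? Either bridge can, and each time two bonds break, one at C7 and one at C9. The oxygen stays with C7 and C9 on both paths, and these two atoms end up in a furan ring.

What does the loss of the bridge with the two groups look like? C9-C5 and C7-C1 break: `N#C[C:1]1=[C:5](c2ccc(Cl)cc2)[C@H:9]2O[C@@H:7]1[CH:4]=[CH:3]2>>N#C[C:1]#[C:5]c1ccc(Cl)cc1.o1[cH:9][cH:3][cH:4][cH:7]1`. C1 and C5 leave as an alkyne that keeps the cyano group and the aryl group. The furan left behind holds C3, C4, C7 and C9, with hydrogen on each carbon.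

And the loss of the bare bridge? Here C9-C3 and C7-C4 break: `N#C[C:1]1=[C:5](c2ccc(Cl)cc2)[C@H:9]2O[C@@H:7]1[CH:4]=[CH:3]2>>N#C[c:1]1[c:5](-c2ccc(Cl)cc2)[cH:9]o[cH:7]1.[CH:3]#[CH:4]`. C3 and C4 leave as acetylene. The new furan holds C1, C5, C7 and C9, and it keeps the cyano group on C1 and the aryl group on C5.

Which of the two should go with the lower barrier? From these structures one would expect both paths to deliver a furan ring, and the forecaster reasoned that the groups on the bridge would settle the contest. The forecaster reasoned that the triple bond growing between C1 and C5 would be stabilised by conjugation with both the cyano group and the aryl ring. It argued that this alkyne should also suit the furan as an electron-poor partner, which should ease the cycloreversion. Acetylene was expected to offer no conjugation in return for the cost of the transition state. The forecaster expected that the loss of the bridge bearing both groups would have the lower barrier, by a moderate margin.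

What follows is electronic energy at ωB97M-V/def2-TZVP on geometries from B3LYP-D3(BJ)/def2-SVP in the gas phase wherever nothing else is named, with each barrier counted from the reactant at its lowest located minimum. The blind forecast that the loss of more substituted bridge path would have the lower barrier holds: the barrier in electronic energy above the reactant at its lowest located minimum at ωB97M-V/def2-TZVP//B3LYP-D3(BJ)/def2-SVP in the gas phase on the loss of less substituted bridge path, 43.5 kcal/mol, is higher than that on the loss of more substituted bridge path, 39.9 kcal/mol. As for the size of the gap, the blind forecast of 5.0 kcal/mol for the gap by which the loss of more substituted bridge path would lie below the other, both barriers taken in electronic energy above the reactant at its lowest located minimum at ωB97M-V/def2-TZVP//B3LYP-D3(BJ)/def2-SVP in the gas phase, came out 1.4 kcal/mol too large, which counts as a hit.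

What do the two breaking bonds look like on the path that sheds C1 and C5? The bond orders are of Wiberg's kind, in the IAO basis, at B3LYP-D3(BJ)/def2-SVP. The optimised structure has 2.07 Å for C9-C5 and 2.26 Å for C7-C1 at the transition state of the loss of more substituted bridge path. C9-C5 has covered 54% of the way to its product bond order. In the same structure, C7-C1 has covered 66% of the way to its product bond order.

The path that sheds C3 and C4 comes next, with its own pair of bonds. Its optimised structure has 2.19 Å for C9-C3 and 2.14 Å for C7-C4 at the transition state of the loss of less substituted bridge path. C9-C3 has covered 62% of the way to its product bond order. Beside it, C7-C4 has covered 59% of the way to its product bond order. Read as a pair, C9-C3 and C7-C4 are about equally far along at the transition state of the loss of less substituted bridge path.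

Where do the two transition states stand on their paths? The transition state is late in both paths.

How do the two paths compare in the end? Side by side, the barrier in electronic energy above the reactant at its lowest located minimum at ωB97M-V/def2-TZVP//B3LYP-D3(BJ)/def2-SVP in the gas phase of the loss of more substituted bridge path lies 3.6 kcal/mol below that of the loss of less substituted bridge path. The loss of more substituted bridge path is favoured over the loss of less substituted bridge path, of the paths computed.

What of the products, taken apart from each other? On one side stand the alkyne and furan, on the other the substituted furan and acetylene. The reaction energy in electronic energy between the separate, relaxed molecules of the two sides at ωB97M-V/def2-TZVP//B3LYP-D3(BJ)/def2-SVP in the gas phase on the loss of less substituted bridge path, 19.4 kcal/mol, is higher than that on the loss of more substituted bridge path, 17.8 kcal/mol.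

There remains the pair of barriers from the method that supplied the geometries. The barrier in electronic energy above the reactant at its lowest located minimum at B3LYP-D3(BJ)/def2-SVP in the gas phase on the loss of more substituted bridge path, 33.1 kcal/mol, is lower than that on the loss of less substituted bridge path, 40.0 kcal/mol.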